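The moving part is a ring nitrogen and the carbonyl carbon attached to it. In `c1c(cc(C)c(Cl)c1)[NH:6][C@H]1C[CH2:7][N:5]([CH2:4]1)[C:1]([NH:8][c:3]1ncc(s1)Cl)=[O:2]`, case A, these atoms are N5 and C1, and O2 sits on the carbon. In `N(c1cc(C(C)(C)C)on1)C(=O)[C@H]1[N:12](CCCC1)[C:14](=[O:13])[N:9]1[CH2:11]CCC[CH2:10]1`, case B, they are N9 and C14, and O13 sits on the carbon. In each the step is a rotation about the bond from carbon to nitrogen in a urea. At this site the drawings share a carbonyl group, a partner nitrogen on the same carbon, and a ring nitrogen whose flanking atoms are two methylene carbons. A neural network potential named OrbMol v2 yielded the coordinates and energies. The drawings part ways in the groups around that site. N5 closes a pyrrolidine ring, and the ring carbon bonded to C4 holds an amine nitrogen that carries H6 and a chloromethylphenyl group. N9 closes a piperidine ring with no substituent, and its flanking carbons, C10 and C11, read alike on paper. The partner nitrogen N8 carries a hydrogen and a chlorothiazole ring, whereas the partner N12 closes a second piperidine ring, which bears a tert-butylisoxazole amide on the carbon beside N12.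

C7 and C4 of case A trade places: C7 is on the side of O2 in the starting form, C4 in the final form. Values are gas-phase electronic energy, counted from the starting form. The second minimum of case A sits 1.7 kcal/mol above the first. The path passes over a 10.7 kcal/mol barrier for case A, and a return barrier of case A of 9.0 kcal/mol separates the top from the second minimum. Each barrier comes from one starting conformer only. The torsion angle O2-C1-N5-C7 of case A is about -10° in the starting form, 58° at the top of the barrier and about 180° in the final form. At the top of the barrier the dihedral angle O2-C1-N5-C4 of case A comes to -58°; it is about -140° in the starting form and about 5° in the final form. At the top of the barrier both groups on N5 of case A lean toward O2, one on each face of the carbonyl plane. C1-N5 of case A goes from 1.38 Å in the starting form to 1.43 Å at the top of the barrier and to 1.35 Å in the final form. The sum of the three bond angles at N5 of case A moves from 345° through about 325° at the top of the barrier to 360°. On the partner side, at the top of the barrier C1-N8 of case A comes to 1.36 Å; it is 1.38 Å in the starting form and 1.38 Å in the final form. The departure from flat about C1-N8 of case A moves from about 15° through about 0° at the top of the barrier to about 0°. H6 travels with the pyrrolidine ring as it swings past the carbonyl group. The contact H6···O2 of case A is 3.1 Å in the starting form, 2.2 Å at the top of the barrier and 4.6 Å in the final form.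

In the starting form C10 of case B stands on the side of O13, and in the final form C11 does. The end minus the start of case B comes to 0.2 kcal/mol, and the two count as level. The piperidine ring swings over a 4.3 kcal/mol barrier for case B. At the top of the barrier C14-N9 of case B comes to 1.43 Å; it is 1.39 Å in the starting form and 1.39 Å in the final form. OrbMol v2 was trained to match ωB97M-V/def2-TZVPD. A turn about N12-C14 of case B comes with the motion. Each molecule has a single computed transition state here, and others may exist. Set side by side, the paths turn the same kind of bond at the same kind of carbonyl carbon. The barrier of case A is 6.4 kcal/mol higher than that of case B. H6, the hydrogen on N8 and the chlorothiazole ring belong to case A, while the second piperidine ring and the isoxazole amide belong to case B. These are different molecules, so a gap in barrier need not come from the axis alone.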